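What can be read off the drawings before any energy is asked for? The first molecule, `o1[cH:7][cH:2][cH:9][cH:3]1`, is a five-membered ring in which the oxygen is bonded to both C7 and C3, while C2 and C9 make up the rest of the carbon chain. The second, `C/[CH:4]=[CH:5]/C=O`, has a carbon-carbon double bond C4-C5, with a methyl group on C4 and an aldehyde group on C5. In the product `C[C@@H:4]1[C@H:7]2O[C@H:3]([CH:9]=[CH:2]2)[C@H:5]1C=O` the methyl-bearing C4 is joined to C7 and the aldehyde-bearing C5 is joined to C3. So two bonds form: C7-C4 is a new bond, and C3-C5 is a new bond. In the drawings, C4-C5 drops to a single bond and C2-C9 rises to a double bond. The oxygen ends up as a bridge between C7 and C3.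

What is the shape of the saddle point? There the reacting atoms form a ring of six atoms; the arrangement is exo, and the aldehyde partner is s-cis. The geometries of the saddle point and of the minima on both sides were optimised at B3LYP-D3(BJ)/def2-SVP.

How high is the climb, and what must be fixed before a number means anything? A convention is needed: unless something else is named, an energy here is an electronic energy at B3LYP-D3(BJ)/def2-SVP in the gas phase, and a barrier is counted from the separated molecules. With that settled, the optimised structures yield a barrier in electronic energy above the separated molecules at B3LYP-D3(BJ)/def2-SVP in the gas phase that comes to 18.2 kcal/mol. Where does the product lie? The same treatment returns a reaction energy in electronic energy between the separate, relaxed molecules of the two sides at B3LYP-D3(BJ)/def2-SVP in the gas phase that comes to -4.4 kcal/mol.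

How does the number read with the dispersion term left out and the basis set kept? Single points on those geometries yield a barrier in electronic energy above the separated molecules at B3LYP/def2-SVP//B3LYP-D3(BJ)/def2-SVP in the gas phase that comes to 26.8 kcal/mol. On the size of that term, at B3LYP-D3(BJ)/def2-SVP, in electronic energy, the D3(BJ) dispersion term lowers the barrier, counted from the separated molecules, by 8.7 kcal/mol.

What does the other basis set give with the dispersion term in place? Here the calculation finds a barrier in electronic energy above the separated molecules at B3LYP-D3(BJ)/6-31G(d)//B3LYP-D3(BJ)/def2-SVP in the gas phase that comes to 17.3 kcal/mol. As a shift, set against B3LYP-D3(BJ)/def2-SVP, B3LYP-D3(BJ)/6-31G(d)//B3LYP-D3(BJ)/def2-SVP moves the barrier, counted from the separated molecules, by 0.9 kcal/mol, which counts as about the same, both in electronic energy in the gas phase.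

And with that basis set once the dispersion term is left out? The result is a barrier in electronic energy above the separated molecules at B3LYP/6-31G(d)//B3LYP-D3(BJ)/def2-SVP in the gas phase that comes to 25.9 kcal/mol. Against the level of the geometry, set against B3LYP-D3(BJ)/def2-SVP, B3LYP/6-31G(d)//B3LYP-D3(BJ)/def2-SVP raises the barrier, counted from the separated molecules, by 7.8 kcal/mol, both in electronic energy in the gas phase.

One level remains, with another functional and another basis set. What barrier does it assign? It comes out as a barrier in electronic energy above the separated molecules at PBE0-D3(BJ)/def2-TZVP//B3LYP-D3(BJ)/def2-SVP in the gas phase that comes to 17.3 kcal/mol. For the comparison, set against B3LYP-D3(BJ)/def2-SVP, PBE0-D3(BJ)/def2-TZVP//B3LYP-D3(BJ)/def2-SVP moves the barrier, counted from the separated molecules, by 0.8 kcal/mol, which counts as about the same, both in electronic energy in the gas phase.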